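Student: Atom by atom, what changes between the two sides of this step?

Tutor: Start with the groups at the reacting atoms in the step as drawn, `C[C:6](C)=[O+:4][O-:7].Clc1ccccc1C[OH:2]>>C[C:6](C)([O:4][OH:7])[O:2]Cc1ccccc1Cl`. Two methyl groups sit on C6, and O2 carries a benzyl group whose ring has a chlorine on the carbon next to the one bearing the methylene. The step drawn here, read from left to right, is an addition of the O-H bond of a single water or alcohol molecule across a carbonyl oxide, computed in the gas phase.

The left side holds two molecules. The first, `C[C:6](C)=[O+:4][O-:7]`, is the carbonyl oxide: a chain of three atoms, C6, O4 and O7, with a double bond between C6 and O4, a formal plus charge on O4 and a formal minus charge on O7. The second, `[OH:2]Cc1ccccc1Cl`, is the alcohol, whose O2 holds H2. The right side holds one molecule, `C[C:6](C)([O:4][OH:7])[O:2]Cc1ccccc1Cl`, with neither formal charge left. C6-O2 forms, and this new bond joins the two molecules, so the benzyl group now reaches C6 through O2. C6-O4 drops to a single bond. O2-H2 breaks, and O7-H2 forms, so O7, the end of the chain, carries the hydrogen that the alcohol gave up.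

Each reaction energy is the difference between the separate, relaxed molecules of the two sides: what the product side has, less what the reactant side has; in this class two molecules become one; geometries, harmonic frequencies and energies are all computed at B3LYP-D3(BJ)/def2-SVP in the gas phase; 298.15 K, every species an ideal gas at 1 atm. This step's reaction energy: -44.6 kcal/mol in electronic energy, -29.1 kcal/mol in free energy; the correction is +15.5 kcal/mol. +13.1 kcal/mol is the entropy term by itself: two freely moving molecules have become one, which trades translation and rotation for vibration; the rest of the correction, +2.4 kcal/mol, is zero-point energy and thermal enthalpy. For the 22,021 computed steps of whatever class in which two molecules become one, the largest with 28 non-hydrogen atoms, the median of the corrections is +18.1 kcal/mol and four in five fall between +16.1 kcal/mol and +19.7 kcal/mol; for a similar step of a class not counted here: add 18.1 kcal/mol to its electronic reaction energy; margin 2.0 kcal/mol. That count is mostly of cycloadditions, though, and a whole class of any kind can lie outside its margin, often at about 15 kcal/mol. For the 95 steps counted in this class alone the correction has a median of +15.4 kcal/mol and spans +13.6 kcal/mol to +16.6 kcal/mol in four cases of five; the step told here stands inside that range. With the class known, add 15.4 kcal/mol to a further step's electronic reaction energy to get the one in free energy, with a margin of 1.8 kcal/mol (how far that range reaches from its median); such a margin covers the correction alone and says nothing of how accurate either reaction energy is. For this step the count of molecules alone leads to -26.5 kcal/mol, the calculation to -29.1 kcal/mol: a gap of 2.6 kcal/mol, outside the count's margin of 2.0 kcal/mol. With the class known, -44.6 kcal/mol plus 15.4 kcal/mol comes to -29.2 kcal/mol, which leaves 0.1 kcal/mol to the computed -29.1 kcal/mol, inside the class's margin of 1.8 kcal/mol; of the two the class's rule lands nearer.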